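Which bonds change between the labelled atoms in `CC1(C=O)CC[C:5](=[O+:2][O-:8])CC1>>CC1(C=O)CC[C:5]2(CC1)[O:2][O:8]2`, and what does the barrier of this step come to?

C5-O8 forms as a new bond, and C5-O2 drops to a single bond. As drawn, from left to right, this step is a closure of a carbonyl oxide to a dioxirane.

The reactant is built on a cyclohexane ring, in which C5 is the ring carbon joined to two ring methylene groups. C5 is doubly bonded to O2, which bears the formal positive charge. O2 carries O8, a terminal oxygen with the formal negative charge. The ring carbon opposite C5 bears a methyl group and a formyl group. C5 and O8 stand at the two ends of the three-atom chain C5, O2, O8, and these ends are the atoms to be joined. The product is a spiro compound: a new three-membered ring of C5, O2 and O8 shares C5 with the six-membered carbocycle. C5 now bears both oxygens through single bonds, and each oxygen has two single bonds and no formal charge.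

In this class one molecule passes through the saddle point; level, geometries and harmonic frequencies: B3LYP-D3(BJ)/def2-SVP, gas phase; both barriers count from the reactant at its lowest located minimum. Vibrations keep half a quantum each even at absolute zero: the zero-point energy; its change on the way to the saddle point goes into the barrier. In electronic energy the barrier is 21.8 kcal/mol, with zero-point energy 20.9 kcal/mol: this step's correction comes to -0.9 kcal/mol. Counted over 32 of the class's steps, the correction has a median of -0.9 kcal/mol; the middle four fifths reach from -1.4 kcal/mol to -0.7 kcal/mol; the step told here lies inside that range. The electronic barrier of a further step, lowered by 0.9 kcal/mol, estimates the barrier with zero-point energy; the margin, 0.5 kcal/mol, was enough for at least four in five counted steps. Here: 21.8 kcal/mol less 0.9 kcal/mol leaves 20.9 kcal/mol, against 20.9 kcal/mol computed: 0.0 kcal/mol apart, inside the margin.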